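`COC(=O)C[C:7](=[CH2:9])[CH2:1][B-:2](F)(F)[N+:5](C)=[CH2:3]>>COC(=O)C[C:7]([CH2:9][CH2:3][N:5](C)[B:2](F)F)=[CH2:1]`

`C[N+:5]([B-:2](F)(F)[CH2:1][C:7](c1cccc(C#N)c1)=[CH2:9])=[CH2:3]>>C[N:5]([B:2](F)F)[CH2:3][CH2:9][C:7](c1cccc(C#N)c1)=[CH2:1]`

The two reactions shown share their class: either one, taken from left to right as drawn, is a transfer of the allyl group from boron to the imine carbon within the adduct of an allylborane with an imine, over a ring of six, giving an aminoborane.

The two structures differ at one position: C7 carries a (methoxycarbonyl)methyl group in the (methoxycarbonyl)methyl member and a 3-cyanophenyl group in the 3-cyanophenyl member. The left-hand side of each reaction is a single molecule. Its boron atom B2 bears two fluorines, the methylene carbon C1 and the nitrogen N5, and N5 carries a methyl group and is doubly bonded to the methylene carbon C3. B2 has a negative formal charge and N5 a positive one. C1 is joined to C7, which is doubly bonded to the terminal methylene carbon C9. The right-hand side is again a single molecule, with no formal charge on B2 or N5. The new bond on this side is C9-C3, and C1-B2 breaks. In the same change, C9-C7 drops to a single bond, C7-C1 rises to a double bond and N5-C3 drops to a single bond. C1 is the terminal methylene carbon of the right-hand structure.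

On both sides, the group that is changed stands directly on C7, an atom whose bonds change, and C7 lies between C1 and C9. In the (methoxycarbonyl)methyl member, a methylene stands between C7 and the ester group. In the 3-cyanophenyl member, a benzene ring is attached to C7, and the cyano group sits on that ring at the meta position.

The same structures, optimised at B3LYP-D3(BJ)/def2-SVP, are used for both kinds of energy, and the harmonic frequencies come from that level; a difference of 1.0 kcal/mol or less is too close to call; above that, the lower reaction energy is the more negative or less positive one; right-hand side less left-hand side, taken between the reactant and the product, each at its lowest located minimum: that is either member's reaction energy; what is compared throughout is the reaction energy at B3LYP-D3(BJ)/def2-SVP in the gas phase; in the zero-point-corrected energy each molecule's electronic energy is raised by the zero-point energy of its harmonic vibrations.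

The reaction energies in electronic energy are -21.0 kcal/mol (the (methoxycarbonyl)methyl member) and -24.0 kcal/mol (the 3-cyanophenyl member); the 3-cyanophenyl member's reaction energy is the lower of the two, by 3.0 kcal/mol.

In the zero-point-corrected energy, -19.1 kcal/mol is computed as the reaction energy of the (methoxycarbonyl)methyl member, -22.2 kcal/mol as that of the 3-cyanophenyl member; the difference comes to 3.1 kcal/mol, and the lower value belongs to the 3-cyanophenyl member.

Subtracting the (methoxycarbonyl)methyl member's reaction energy from the 3-cyanophenyl member's gives the energy of a formal exchange: the 3-cyanophenyl member's reaction forwards, the (methoxycarbonyl)methyl member's backwards.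

The (methoxycarbonyl)methyl member's reaction energy shifts by +1.9 kcal/mol between electronic energy and the zero-point-corrected energy; the 3-cyanophenyl member's shifts by +1.8 kcal/mol; the difference reads -3.0 kcal/mol in electronic energy and -3.1 kcal/mol in the zero-point-corrected energy and so changes by 0.1 kcal/mol.

In this class, where 182 pairs of 134 reactions are counted, one reaction energy shifts by 1.8 kcal/mol and a pair's difference by 0.1 kcal/mol (median sizes); in eight pairs out of ten the difference changes by 0.2 kcal/mol at most; of 102 pairs with a lower member in electronic energy, that member is still the lower in the zero-point-corrected energy in 97, the other one in none, and the call is too close in 5; the pairs counted for the class include this pair.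

For a pair of the class that was not counted, take the difference as it stands in electronic energy and use that value in the zero-point-corrected energy: eight pairs out of ten stay within 0.2 kcal/mol; the lower member stays the lower in 97 of 102 pairs that can be ranked; for a single reaction energy the median shift is 1.8 kcal/mol: at least twice a difference's 0.1 kcal/mol; the accuracy of the harmonic treatment is not what these counts test.

The rule, applied to this pair, misses by 0.1 kcal/mol, within the 0.2 kcal/mol allowed; and the 3-cyanophenyl member keeps the lower reaction energy from electronic energy to the zero-point-corrected energy.

How often such an estimate holds was counted on some computed cases of the class; for further cases it may hold less often.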